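How high is the barrier that separates the two forms of this amide? The structure in question is `C(C)(C[C@@H:1]1[N:3]([CH2:6][C@@H](NC1=O)CC(C)C)[C:7](=[O:4])[c:2]1oc(-c2ccccc2)c[cH:5]1)C`. Both energies and geometries come from a neural network potential named OrbMol v2. The drawing holds a piperazinone ring with an isobutyl group on C1 and a second isobutyl group on the ring carbon opposite it. That ring also contains a lactam unit, whose carbonyl carbon is bonded to C1 and whose nitrogen bears hydrogen. N3 sits in the same ring and is bonded to C1, to the methylene carbon C6 and, outside the ring, to the carbonyl carbon C7, which holds O4. C7 is also bonded to C2 of a furan ring, and a phenyl group sits on the furan carbon on the other side of the ring oxygen. What happens here is a rotation about the bond from carbon to nitrogen in a tertiary amide. The turning bond is C7-N3, with the carbonyl on one end and the two ring carbons on the other. The drawing leaves several matters open. Which ring carbon lies beside O4 at each end of the motion? Does C7-N3 stretch on the way up? Does N3 stay planar, or does it pucker? Does the furan ring stay still while the amide turns? The account follows the path through its start, its top and its end. The side of O4 is held by C6 in the starting form and by C1 in the final form. The torsion O4-C7-N3-C6 goes from about 10° through 71° at the top of the barrier to about 175°. The torsion angle O4-C7-N3-C1 is about -160° in the starting form, -61° at the top of the barrier and about -10° in the final form. At the top of the barrier C6 and C1 straddle the carbonyl plane and lean toward O4. At the top of the barrier C7-N3 comes to 1.43 Å; it is 1.37 Å in the starting form and 1.36 Å in the final form. The sum of the three bond angles at N3 is 359° in the starting form, about 340° at the top of the barrier and 360° in the final form. The group joined through C7-C2 turns as well. At the top of the barrier the twist about C7-C2 (zero when flat) comes to about 0°; it is about 25° in the starting form and about 25° in the final form. In the starting form C7-C2 is 1.48 Å, at the top of the barrier 1.46 Å, in the final form 1.49 Å. OrbMol v2 aims to copy ωB97M-V with def2-TZVPD. The energies complete the account of this path. Values are gas-phase electronic energy, counted from the starting minimum. The rotation passes over a saddle point 15.7 kcal/mol above the start. The path was followed from one starting conformer. End minus start comes to 0.5 kcal/mol, and the two count as level. The route described here keeps one sense of passage at N3. Only one of the two paths over the top was followed.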